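Notes on a four-atom swap, for later. Begin with what the forecaster could see: the two structures, the bonds that change, the level, the medium and what was asked. It could see no number of the calculation: no energy, no length, no bond order.

The reaction as drawn is `C#[CH:1].C=[C:3](C)[N:8](C)O>>C#[C:1][N:8](C)O.C=[CH:3]C`. Here partner A is `C#[CH:1]`, which bears C1 and H1, and partner B is `C=[C:3](C)[N:8](C)O`, which bears C3 and N8. Reading the labels, H1 leaves C1 for C3, and N8 leaves C3 for C1. Two bonds form, C3-H1 and N8-C1. Two bonds break, C1-H1 and N8-C3. The reacting atoms C1, H1, C3 and N8 form a ring of four atoms at the transition state. On partner B, N8 carries a methyl group and a hydroxyl group, and C3 carries a methyl group and the methylene end.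

The forecaster reasoned that this was a thermally forbidden exchange of sigma bonds, with no orbital pathway for a smooth change of the bonds. It reasoned that the barrier would come from that forbidden character, whatever the overall energy change. The forecaster judged C1-H1 to be the strongest kind of carbon-hydrogen bond. The forecaster argued that C3 would offer no particular electronic driving force for taking up H1. It thought the lone pair on N8 would stiffen N8-C3. It expected N8-C1 to give back a reasonably strong bond. The forecaster expected the step to be close to thermoneutral. It reasoned that a forbidden exchange of this kind would pass through a central transition state. The forecaster expected N8-C1 and N8-C3 to be stretched to one shared length there. The forecaster concluded with a single figure for that length and another for the barrier above the complex.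

Now to the calculation, one item at a time. Barriers are counted from the complex of the two partners; unless something else is named they are given in electronic energy, in the gas phase, at B3LYP-D3(BJ)/def2-SVP. With the isolated molecules at the start, the calculation places the HOMO of partner A at -8.0 eV and the LUMO of partner A at 1.0 eV. For partner B it has the HOMO of partner B at -5.7 eV and the LUMO of partner B at 0.4 eV. Across the two molecules, the gap from the HOMO of partner A to the LUMO of partner B, 8.3 eV, is larger than the gap from the HOMO of partner B to the LUMO of partner A, 6.7 eV.

Now energies. What each molecule pays to reach its shape at the saddle point comes next. The electronic distortion energy of partner B at B3LYP-D3(BJ)/def2-SVP in the gas phase, 31.7 kcal/mol, is smaller than that of partner A, 71.8 kcal/mol. Against that stands an electronic interaction energy of -17.3 kcal/mol between the two distorted partners at the transition state at B3LYP-D3(BJ)/def2-SVP in the gas phase. For the step as a whole the calculation gives a barrier in electronic energy above the complex of the two partners at B3LYP-D3(BJ)/def2-SVP in the gas phase that comes to 90.3 kcal/mol. The blind forecast of 60.0 kcal/mol for the barrier in electronic energy above the complex of the two partners at B3LYP-D3(BJ)/def2-SVP in the gas phase came out 30.3 kcal/mol too low.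

Next, how far each bond has come. Here by bond order is meant the Wiberg bond order in the IAO basis. For the forming pair, the bond order of C3-H1 at the transition state, 0.46, is smaller than that of N8-C1, 0.91. For the breaking pair, the bond order of N8-C3 at the transition state, 0.81, is larger than that of C1-H1, 0.29. N8-C1 has covered 77% of the way to its product bond order at the transition state, and C3-H1 has covered 49% of the way to its product bond order. C1-H1 has covered 69% of the way to its product bond order, and N8-C3 has covered 25% of the way to its product bond order. On average the four forming and breaking bonds stand at 55% of their change in bond order, with a synchronicity of 0.78 at the transition state. On the position of the saddle point, the blind forecast that the transition state would be central holds: the saddle point is central.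

Now the shape of the path. The path runs in two stages through a single transition state, with no minimum between them. As for the sequence, along the path N8-C1 changes before C3-H1, and along the path C1-H1 and C3-H1 change together. Along the path N8-C3 lags behind N8-C1.

Then the motion across the saddle point. The transition state shows a single imaginary frequency of 1292i cm-1. C3-H1 makes up 63% of the stretching of the four forming and breaking bonds in the imaginary mode, and C1-H1 makes up 37% of the stretching of the four forming and breaking bonds in the imaginary mode.

Lengths close these notes. Around H1 the optimised structure has a C1-H1 distance of 1.62 Å at the transition state and a C3-H1 distance of 1.43 Å. For the forming nitrogen-carbon bond the calculation has an N8-C1 distance of 1.46 Å and an N8-C1 distance of 1.35 Å at the product end of the path. The blind forecast of 1.95 Å for N8-C1 at the transition state came out 0.49 Å too long. For the breaking nitrogen-carbon bond there is an N8-C3 distance of 1.41 Å at the reactant end of the path and an N8-C3 distance of 1.56 Å at the transition state. The forecast of 1.95 Å for N8-C3 came out 0.39 Å too long.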